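Bonds to make in `CC/[CH:2]=[CH:5]/[C:7](C)=[CH2:6].C[C:1]#[C:4]C#N>>CC[C@@H:2]1[CH:5]=[C:7](C)[CH2:6][C:4](C#N)=[C:1]1C`: C6-C4 and C2-C1. Nothing breaks outright. C5-C2 and C6-C7 each drop to a single bond, C7-C5 rises to a double bond, and C4-C1 drops to a double bond. Reading the drawing: C2 carries the ethyl group, C7 and C1 carry a methyl group each, C4 carries the cyano group, and C6 is the methylene end of the diene. Walking round the product, C1, C2, C5, C7, C6 and C4 make a ring of six atoms.

The step drawn here, read from left to right, is a Diels-Alder reaction with an alkyne as the dienophile.

What I want pinned down is one thing: when I write "the barrier" for this saddle point, which number do I mean? How high is it? Counted from where? And how far does the figure move when the same structures go to another level?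

Convention first: unless something else is named, an energy here is an electronic energy at ωB97M-V/def2-TZVP on geometries from B3LYP-D3(BJ)/def2-SVP in the gas phase and a barrier is counted from the separated molecules. With the two molecules apart, the calculation gives a 23.7 kcal/mol barrier at ωB97M-V/def2-TZVP//B3LYP-D3(BJ)/def2-SVP in the gas phase, in electronic energy, above the separated molecules.

The two partners also form a complex at the reactant end of the path, a minimum of its own, and that makes a second starting point. Counted from there, the same saddle point carries a 25.4 kcal/mol barrier at ωB97M-V/def2-TZVP//B3LYP-D3(BJ)/def2-SVP in the gas phase, in electronic energy, above the complex of the two partners. Now the same comparison on the level that made the geometries: counted from the complex of the two partners the barrier in electronic energy at B3LYP-D3(BJ)/def2-SVP in the gas phase is 2.2 kcal/mol higher than counted from the separated molecules. One caution: in a basis of this size each partner borrows the other's basis functions once the two are close, which lowers the complex and the transition state by a few kcal/mol against the separated molecules (basis-set superposition).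

Next, hold the structures fixed and change only the method. Level after level on the same structures (the saddle point and the minima on both sides, from B3LYP-D3(BJ)/def2-SVP), the barrier in electronic energy above the separated molecules in the gas phase reads 18.5 kcal/mol at B3LYP-D3(BJ)/def2-SVP, 20.6 kcal/mol at B3LYP-D3(BJ)/def2-TZVP, 21.3 kcal/mol at M06-2X/6-31G(d), 24.8 kcal/mol at ωB97X-D/def2-TZVP and 23.7 kcal/mol at ωB97M-V/def2-TZVP.

Each shift gets its own line in these notes, with the geometry's level as the reference. In electronic energy in the gas phase, the change from B3LYP-D3(BJ)/def2-SVP to B3LYP-D3(BJ)/def2-TZVP//B3LYP-D3(BJ)/def2-SVP raises the barrier, counted from the separated molecules, by 2.1 kcal/mol. Next, in electronic energy in the gas phase, the change from B3LYP-D3(BJ)/def2-SVP to M06-2X/6-31G(d)//B3LYP-D3(BJ)/def2-SVP raises the barrier, counted from the separated molecules, by 2.8 kcal/mol. Last, in electronic energy in the gas phase, the change from B3LYP-D3(BJ)/def2-SVP to ωB97X-D/def2-TZVP//B3LYP-D3(BJ)/def2-SVP raises the barrier, counted from the separated molecules, by 6.3 kcal/mol.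

Where does the path end up, past the saddle point? The step has a -58.7 kcal/mol reaction energy at B3LYP-D3(BJ)/def2-SVP in the gas phase, in electronic energy, between the minima at the two ends of the path. It also has a -61.0 kcal/mol reaction energy at ωB97M-V/def2-TZVP//B3LYP-D3(BJ)/def2-SVP in the gas phase, in electronic energy, between the minima at the two ends of the path.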